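What happens in this step, atom by atom, and what margin do I keep when I meet a further one of its class?

Let us start with the groups at the reacting atoms, as the drawing has them: `COC(=O)OC(C)(C)[C:7]#[CH:6].C[BH:5]C>>COC(=O)OC(C)(C)[C:7](=[CH2:6])[B:5](C)C`.

The step drawn here, read from left to right, is a hydroboration of an alkyne by a free monomeric borane, boron and hydrogen adding to one side over four centres.

On the left stand two molecules. One is a terminal alkyne: C6 carries a single hydrogen, and C7, its neighbour in the triple bond, carries a carbon that bears two methyl groups and an oxygen. That oxygen belongs to a methyl carbonate group. The other molecule is dimethylborane, `C[BH:5]C`: B5 carries two methyl groups and H5, and those three are all its neighbours.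

On the right stands one molecule, `[CH2:6]=[C:7]([B:5](C)C)C(C)(C)OC(=O)OC`, an alkene with a methylene end. C6 now carries two hydrogens, its own and the former H5. C7 carries B5 with its two methyl groups, along with the carbon that bears the two methyl groups and the carbonate. Two bonds are new on the product side: C7-B5 and C6-H5. B5-H5 is gone, H5 having passed from boron to C6. C7-C6, drawn triple on the left, is drawn double on the right.

The energies are electronic, in the gas phase; by reaction energy is meant the difference between the separate, relaxed molecules of the two sides; one set of geometries, optimised at B3LYP-D3(BJ)/def2-SVP, serves both levels. For this step the calculation gives a reaction energy of -53.2 kcal/mol at B3LYP-D3(BJ)/def2-SVP and of -48.4 kcal/mol at B3LYP-D3(BJ)/def2-TZVP: the reaction energy shifts by +4.8 kcal/mol. Among the 155 steps counted for this class, shifts run from +4.1 kcal/mol to +5.4 kcal/mol in eight cases of ten, with a median of +4.6 kcal/mol; this step is among those counted and lies inside that span. With a further step of this class in hand, the estimate of the reaction energy at B3LYP-D3(BJ)/def2-TZVP is the value at B3LYP-D3(BJ)/def2-SVP plus 4.6 kcal/mol, allowing 0.8 kcal/mol, that span's farthest reach from its median; the margin tells how well the one level can stand in for the other in this class, not how accurate either is. On this step: -53.2 kcal/mol plus 4.6 kcal/mol gives -48.6 kcal/mol; the value computed at B3LYP-D3(BJ)/def2-TZVP is -48.4 kcal/mol, 0.2 kcal/mol away, inside the margin; without the median shift the two values lie 4.8 kcal/mol apart.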